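Notes for later, starting with what sits on the reacting atoms, all of it read off the drawing: `Cl[C:6]#[N+:2][O-:5].CCS(=O)(=O)[C:7]#[N:1]>>CCS(=O)(=O)[c:7]1[o:5][n:2][c:6](Cl)[n:1]1`. As drawn, from left to right, this step is a 1,3-dipolar cycloaddition of a nitrile oxide to a nitrile.

The nitrile oxide is `Cl[C:6]#[N+:2][O-:5]`. Its reacting atoms are the chain C6, N2, O5, and the one substituent is a chlorine on C6. C6 is joined to N2 by a triple bond, and N2 is joined to O5 by a single bond. N2 carries the formal plus charge and O5 the formal minus charge, so the molecule is neutral overall. O5 bears nothing beyond N2.

The nitrile is `CCS(=O)(=O)[C:7]#[N:1]`. Its cyano group is C7 triple-bonded to N1, and C7 sits directly on the sulfur of an ethylsulfonyl group. That sulfur also carries two oxygens and an ethyl group; these oxygens are unlabelled and none of them is O5. N1 is the terminal atom and bears no substituent. So the chlorine stands on one carbon that reacts, and the sulfonyl sulfur stands on the other.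

Two bonds form: C6-N1 and O5-C7. This pairs the carbon end of the nitrile oxide with the nitrile nitrogen, and its oxygen end with the nitrile carbon. No bond breaks as drawn. The bonds to the chlorine and to the sulfur are off the list of changes.

What is new in `CCS(=O)(=O)[c:7]1[n:1][c:6](Cl)[n:2][o:5]1` is a five-membered ring, closed by those two new bonds, in which C6-N2 and N1-C7, each drawn triple in its reactant, are now ring bonds. C6 still bears the chlorine, C7 bears the ethylsulfonyl group, and the formal charges are gone.

In this class two molecules meet at the saddle point; level, geometries and harmonic frequencies: B3LYP-D3(BJ)/def2-SVP; ideal gases, 298.15 K, 1 atm each; barriers count from the separated molecules. The Gibbs free energy of activation is the electronic barrier plus the changes in zero-point energy and thermal enthalpy, plus the entropy term, which is minus the temperature times the change in entropy. This reaction's barrier: 2.4 kcal/mol in electronic energy, 16.8 kcal/mol in free energy; the correction is +14.4 kcal/mol. By itself the entropy term is +14.4 kcal/mol: two molecules that moved freely are one unit at the saddle point, and that motion is now vibration. Four in five of 56 counted reactions of the class show a correction from +11.7 kcal/mol to +13.6 kcal/mol, median +12.7 kcal/mol; here it lies over that range. What to try on a further reaction of the class: add 12.7 kcal/mol, allow a margin of 1.0 kcal/mol; at least four cases in five stayed inside that. Here: 2.4 kcal/mol plus 12.7 kcal/mol makes 15.1 kcal/mol, against 16.8 kcal/mol computed: 1.7 kcal/mol apart, outside the margin.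

How often such an estimate holds was counted on some computed cases of the class; for further cases it may hold less often.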